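The reactant `[H]/N=C1\[C-:4](O)[C@H:5](O)[N@H+:8]1C` is a ring of four atoms. Read off the drawing, the ring holds the carbon that bears the exocyclic imine group, the carbanion C4 with its hydroxyl group, the carbon C5 with a hydrogen and a second hydroxyl group, and the ammonium nitrogen N8, which carries a methyl group and a hydrogen. The two formal charges thus sit on ring atoms that are both bonded to C5: the negative one on C4, the positive one on N8. The product `[H]/N=C(\[C:4](O)=[CH:5]/O)[NH:8]C` is an open chain without formal charges. N8 is now a neutral amine nitrogen that remains attached to the imine carbon, and C4 and C5, each still carrying its hydroxyl group, are joined by a double bond.

Comparing the two drawings, N8-C5 breaks, and C4-C5 rises to a double bond. No atom migrates and no other bond is made or lost, so the whole step is the opening of the ring, and the reacting atoms at the transition state form that same ring of four atoms.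

Several things remain open once the drawings have been read. How long is the breaking bond at the top of the path, and how much bond order does it retain there? Where along the bond changes does the transition state lie? How high is the barrier? Does the ring open in one sweep or with a pause?

Two conventions are needed for what comes next. On the bonding measure, the bond orders are of Wiberg's kind, in the IAO basis. On the energies, what follows is electronic energy at B3LYP-D3(BJ)/def2-SVP in the gas phase wherever nothing else is named, with each barrier counted from the minimum at the reactant end of the path.

As to the overall course, the path has a single stage. The place to look at on the way from the reactant end is the top, and the quantity of interest there is the separation of nitrogen and carbon: at 44% of the stretch of the path in which the bonds change the electronic energy at B3LYP-D3(BJ)/def2-SVP in the gas phase is 12.9 kcal/mol above the minimum at the reactant end of the path, with N8-C5 at 2.02 Å (bond order 0.43). On the location of that summit, judged by how far the bond changes have come, the transition state is central.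

Beyond the summit the question becomes what remains of the ring bond while the chain is taking its open form. The calculation answers with a point on the product side: at 77% of the stretch of the path in which the bonds change the electronic energy at B3LYP-D3(BJ)/def2-SVP in the gas phase is 2.5 kcal/mol above the minimum at the reactant end of the path, with N8-C5 at 2.29 Å (bond order 0.13).

There remains the height of the step itself. Along the path just followed, the calculation gives a barrier in electronic energy above the minimum at the reactant end of the path at B3LYP-D3(BJ)/def2-SVP in the gas phase that comes to 12.9 kcal/mol. A single-point evaluation on the same geometries gives a barrier in electronic energy above the minimum at the reactant end of the path at ωB97M-V/def2-TZVP//B3LYP-D3(BJ)/def2-SVP in the gas phase that comes to 16.0 kcal/mol.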